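I start with what is drawn. The first diene, `[CH2:4]=[CH:1][C:9](=[CH2:2])OC`, carries a methoxy group on C9. The second diene, `[CH2:4]=[CH:1][C:9](=[CH2:2])S(C)(=O)=O`, carries a methylsulfonyl group on that same atom. Nothing else differs. Both add to `[CH2:5]=[CH:3]C=O`, where C3 bears the aldehyde group and C5 is the methylene end. Two bonds form, C4-C5 and C2-C3. C9 is bonded to C2, so the varied group stands next to a carbon that gains a new bond. The reacting atoms form a ring of six atoms, and in both members the approach is endo, with the aldehyde group s-cis to the C3-C5 double bond.

What should I make of the group? The forecaster reasoned that the partner would be electron-poor and that the electron richness of the diene would govern the barrier. It reasoned that the oxygen lone pair of the methoxy group would push density into the diene. It expected the methylsulfonyl group to pull density out and weaken the key orbital interaction. It also thought the pairing of C3 with C2 would suit the methoxy diene poorly, and it judged that this mismatch would narrow the gap without reversing it. The forecaster concluded that the methoxy member would have the lower barrier. It also guessed a size for that gap.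

Now the energies: energies are given in electronic energy at ωB97M-V/def2-TZVP//B3LYP-D3(BJ)/def2-SVP in the gas phase, unless something else is named, and a barrier is counted from the separated molecules. The order of the two barriers comes next: the blind forecast that the methoxy member would have the lower barrier does not hold: the barrier in electronic energy above the separated molecules at ωB97M-V/def2-TZVP//B3LYP-D3(BJ)/def2-SVP in the gas phase for the methoxy member, 18.9 kcal/mol, is higher than that for the methylsulfonyl member, 13.8 kcal/mol. The blind forecast of 3.0 kcal/mol for the gap by which the methoxy member would lie below the other, both barriers taken in electronic energy above the separated molecules at ωB97M-V/def2-TZVP//B3LYP-D3(BJ)/def2-SVP in the gas phase, came out 8.1 kcal/mol too large. I commit to the difference: the barrier in electronic energy above the separated molecules at ωB97M-V/def2-TZVP//B3LYP-D3(BJ)/def2-SVP in the gas phase of the methoxy member lies 5.1 kcal/mol above that of the methylsulfonyl member.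

Now I look inside each transition state. One convention comes in here: bond orders are Wiberg bond orders in the IAO basis, at B3LYP-D3(BJ)/def2-SVP. The group stands on C9, next to C2. The next bond to ask about is C2-C3. The two members are about the same in the C2-C3 distance and the share of its change in bond order that C2-C3 has made, all at the transition state. I move to the other forming bond, C4-C5, at the opposite end of the diene. C4-C5 at the transition state of the methoxy member, 2.02 Å, is shorter than that bond at the transition state of the methylsulfonyl member, 2.11 Å. I stay with that bond: the share of its change in bond order that C4-C5 has made at the transition state of the methoxy member, 49%, is larger than that at the transition state of the methylsulfonyl member, 43%. Now I set the two forming bonds against each other inside each member: at the transition state of the methoxy member, C4-C5 is further along than C2-C3, and at the transition state of the methylsulfonyl member, C4-C5 is further along than C2-C3. I place the whole step on its path: the transition state is early in both members.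

Where does the step end? The reaction energy in electronic energy between the separate, relaxed molecules of the two sides at ωB97M-V/def2-TZVP//B3LYP-D3(BJ)/def2-SVP in the gas phase for the methoxy member, -45.4 kcal/mol, is higher than that for the methylsulfonyl member, -50.5 kcal/mol.

Does the barrier go with the C4-C5 distance at the transition state?

In this pair the lower barrier in electronic energy above the separated molecules at ωB97M-V/def2-TZVP//B3LYP-D3(BJ)/def2-SVP in the gas phase goes with the longer C4-C5 distance at the transition state.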